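In `C[SiH2:9][CH2:1]/[CH:6]=[CH:5]/C1CCC1>>C[SiH2:9][C@@H:5](C1CCC1)[CH:6]=[CH2:1]`, the silicon atom Si9 carries a methyl group and two hydrogens, and its fourth bond goes to the methylene carbon C1. C1 is joined to C6, which bears one hydrogen and stands in a double bond to C5, drawn (E). C5 bears one hydrogen and a cyclobutyl ring. The reactant is a methylsilane with this three-carbon chain on silicon, attached at its methylene end. In the reaction, silicon moves from one end of the chain to the other: the Si9-C5 bond forms and the Si9-C1 bond breaks. Along the same three carbons, C1-C6 rises to a double bond and C6-C5 drops to a single bond. In the product, a methylsilane again, C5 bears Si9 and is a stereocentre as drawn, and C1 is the terminal methylene end of the new double bond.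

For this reaction's class there is a card (a summary in numbers, counted over reactions of one class), made from 51 reactions that we computed ourselves; as drawn, each is a 1,3-silyl shift of an allylsilane; these reactions all start from an allylsilane with an (E) group at position 3 and one methyl group and two hydrogens on silicon. Measured from the minimum at the reactant end of the path, every barrier here is an electronic energy at ωB97M-V/def2-TZVP//B3LYP-D3(BJ)/def2-SVP in the gas phase. From 43.3 kcal/mol to 50.6 kcal/mol run the middle eight tenths of the card's barriers; the median of all is 47.5 kcal/mol. With each member left out in turn, the median of the others misses its barrier by 2.5 kcal/mol on the mean and comes within two kcal/mol for 53% of them. The other members' median gives this reaction 47.4 kcal/mol. This reaction's calculated barrier is 50.2 kcal/mol. That lies inside the span of the card's middle eight tenths. The estimate missed by 2.8 kcal/mol, too low; that is about as large as the card's mean error of 2.5 kcal/mol. At the saddle point, Si9-C5: between 2.32 Å and 2.39 Å in eight of ten of the card's reactions, 2.36 Å by the card's estimate, 2.35 Å in the calculation; Si9-C1: between 2.34 Å and 2.46 Å in eight of ten of the card's reactions, 2.42 Å by the card's estimate, 2.35 Å in the calculation.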